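Start with what sits on the reacting atoms in `CC(=O)[N-:4]/[N+:5](C)=[N:2]/C.CO[C:7](C)=[CH2:3]>>CO[C@@:7]1(C)[N:2](C)[N:5](C)[N:4](C(C)=O)[CH2:3]1`. The step drawn here, read from left to right, is a 1,3-dipolar cycloaddition of an azimine to an alkene.

The azimine `C/[N:2]=[N+:5](\C)[N-:4]C(C)=O` is a chain of three nitrogen atoms. At one end stands N4, which bears an acetyl group and the formal negative charge. In the middle stands N5, which bears a methyl group and the formal positive charge. At the other end stands N2, which bears a methyl group of its own and is joined to N5 by a double bond. So the two ends of the chain differ: an acetyl group on N4, a methyl group on N2.

The two ends of the alkene `[CH2:3]=[C:7](C)OC` differ as well. C7 bears a methoxy group through its oxygen, and also a methyl group. C3 is a bare methylene end with two hydrogens. C7 and C3 are joined by the double bond.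

Now the bonds. N2 pairs with C7, the carbon with the methoxy and methyl groups, and N2-C7 forms. N4 pairs with C3, the methylene end, and N4-C3 forms. That places the nitrogen with the methyl group on the carbon with two groups, and the nitrogen with the acetyl group on the methylene end. In the same step, N2-N5 drops to a single bond and C7-C3 drops to a single bond. The transition state of this step has the exo shape. Endo and exo go by the alkene's methyl group here, and not by its ether group.

The product `CO[C@:7]1(C)[CH2:3][N:4](C(C)=O)[N:5](C)[N:2]1C` is a ring of five atoms: three nitrogens in a row and two carbons. Going round it, the order is C7, N2, N5, N4, C3, and back to C7. Each ring nitrogen keeps its group: methyl on N2, methyl on N5, acetyl on N4. The formal charges on N4 and N5 are gone as drawn. C7 now has four different neighbours: the methoxy oxygen, the methyl group, N2 and C3. The product is drawn with one configuration at that centre.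

A bond's progress is the share made of its change in Wiberg bond order from end to end of the path; the energies, electronic, in the gas phase, at B3LYP-D3(BJ)/def2-SVP, count from the complex of the two partners. 22.0 kcal/mol is the barrier, -24.6 kcal/mol the reaction energy. At the saddle point N2-C7 measures 2.15 Å (bond order 0.38) and N4-C3 measures 2.03 Å (bond order 0.43). The 45 steps of its class, computed alike, have a median of 39% for how far the two forming bonds have come at the saddle point, and eight of ten lie between 35% and 41%; here it is 41% on the mean: this step lies at the upper edge of that span. Halved at the median of their reaction energies, -26.9 kcal/mol, these steps show a median of 38% at the saddle points of the more downhill half and of 40% in the other half: in this class the bonds have come less far at the saddle points of the more downhill steps; this step is of the less downhill half. From class to class: of the 87 classes computed alike, the third whose median reaction energies are the most downhill (-107.9 kcal/mol to -31.5 kcal/mol) has its classes' saddle points at a median of 27%, the middle third 39%, the third at the uphill end (-9.5 kcal/mol to +39.7 kcal/mol) 51%; this step's class, at -26.9 kcal/mol, is of the middle third; for related steps textbooks know this direction, the more downhill the earlier the saddle point, as the Hammond postulate.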